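In the reaction `CC[n:6]1[n:5][c:2](-c2cccc(C(F)(F)F)c2)[o:4][c:7]1=O>>CC[N-:6][N+:5]#[C:2]c1cccc(C(F)(F)F)c1.O=[C:7]=[O:4]`, the reactant carries an ethyl group on N6 and, on C2, a phenyl ring with a trifluoromethyl group in the meta position to the bond that joins it to C2. The step drawn here, read from left to right, is a loss of carbon dioxide from a 1,3,4-oxadiazol-2(3H)-one to a nitrile imine. The reactant contains a five-membered ring made up of N6, N5, C2, O4 and C7, with the two nitrogens adjacent and one oxygen in the ring. C7 lies between N6 and O4 and bears an exocyclic carbonyl oxygen. C2 lies between N5 and O4 and is drawn with a double bond to N5. All atoms of the reactant are drawn with zero formal charge. Two bonds break, C2-O4 and N6-C7, and these two cuts open the ring and divide it into two fragments. One fragment holds C7, O4 and the carbonyl oxygen: it leaves as carbon dioxide, and C7-O4 rises to a double bond. The other fragment is an open chain in which C2-N5 is drawn as a triple bond. In this chain C2 bears the aryl ring and N5, N5 bears a formal positive charge, and N6 bears a formal negative charge beside its ethyl group. Electronic energies in the gas phase, barriers from the reactant at its lowest located minimum; both levels on geometries from B3LYP-D3(BJ)/def2-SVP. At B3LYP/def2-SVP this step's barrier is 55.5 kcal/mol, at B3LYP-D3(BJ)/def2-SVP 55.4 kcal/mol: a move by -0.1 kcal/mol. Among the 92 steps of its class computed alike the median move is +0.1 kcal/mol; between -0.2 kcal/mol and +0.2 kcal/mol lie eight of ten: this step lies inside that span. In the median the class hardly moves, by +0.1 kcal/mol: what matters is the allowance; for a next step of this class computed alike, add the class's median to its barrier at B3LYP/def2-SVP and allow 0.3 kcal/mol either way for the barrier at B3LYP-D3(BJ)/def2-SVP: eight of ten or more of the counted steps lay inside. Taken as it is, this step's barrier at B3LYP/def2-SVP misses the one at B3LYP-D3(BJ)/def2-SVP by 0.1 kcal/mol; adding the median gives 55.6 kcal/mol and leaves 0.2 kcal/mol: within the allowance; for this one step adding the median widens the miss. This step is one of the 92 steps counted.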